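`N[C-:4]1[NH+]=[N:6][NH:9][CH2:8]1`

One change between the two rings: C4 carries an amino group in `N[C-:4]1[CH2:8][NH:9][N:6]=[NH+]1` and a plain hydrogen in `[CH-:4]1[CH2:8][NH:9][N:6]=[NH+]1`. Everything else is identical. Both are five-membered rings with a formal negative charge on C4 and a formal positive charge on the ring nitrogen next to it.

Where does the group sit relative to the action? With labels, the amino case is `N[C-:4]1[NH+]=[N:6][NH:9][CH2:8]1>>[H]/[N:9]=[N:6]\N[C:4](N)=[CH2:8]` and the hydrogen case is `[NH+]1=[N:6][NH:9][CH2:8][CH-:4]1>>[H]/[N:9]=[N:6]\N[CH:4]=[CH2:8]`. The ring opens when C8-N9 breaks. C4 is bonded to C8, and C4-C8 rises to a double bond in the open-chain product. On the other side of the cut, N6-N9 rises to a double bond, and the double bond between N6 and the positively charged ring nitrogen drops to a single bond. The varied group is therefore on a reacting atom, one bond away from the bond that is cut.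

Questions to carry forward. What does the amino group do to the barrier? How far along is the cleavage of the ring bond at each saddle point? Where does each step end in energy?

Convention for these notes: energies are given in electronic energy at ωB97M-V/def2-TZVP//B3LYP-D3(BJ)/def2-SVP in the gas phase, unless something else is named, and a barrier is counted from the minimum at the reactant end of the path. On the barrier, the calculation finds that from the hydrogen member to the amino member the barrier in electronic energy above the minimum at the reactant end of the path at ωB97M-V/def2-TZVP//B3LYP-D3(BJ)/def2-SVP in the gas phase goes down by 3.7 kcal/mol, from 31.8 kcal/mol to 28.1 kcal/mol.

Now the transition states, one member at a time. A note on definitions: the bond orders are of Wiberg's kind, in the IAO basis, at B3LYP-D3(BJ)/def2-SVP. The bond to ask about is the breaking one, C8-N9, which touches the carbon next to the substituted atom. In the amino case, C8-N9 stands at 40% of its change in bond order at the transition state of the amino member, and the transition state of the amino member is early. Turning to the parent, C8-N9 stands at 43% of its change in bond order at the transition state of the hydrogen member, and the transition state of the hydrogen member is central. Set side by side, the share of its change in bond order that C8-N9 has made at the transition state of the hydrogen member, 43%, and that at the transition state of the amino member, 40%, are about the same.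

Where does each ring opening end up? For the two open-chain products, the reaction energy in electronic energy between the minima at the two ends of the path at ωB97M-V/def2-TZVP//B3LYP-D3(BJ)/def2-SVP in the gas phase for the hydrogen member, -13.6 kcal/mol, is higher than that for the amino member, -19.5 kcal/mol.

A check at the level of the geometries themselves, for later reference. The amino member has a barrier of 28.3 kcal/mol in electronic energy above the minimum at the reactant end of the path at B3LYP-D3(BJ)/def2-SVP in the gas phase for the amino member. The hydrogen member has a barrier of 31.0 kcal/mol in electronic energy above the minimum at the reactant end of the path at B3LYP-D3(BJ)/def2-SVP in the gas phase for the hydrogen member.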